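`C=C/C=C/[c:2]1o[cH:7][cH:9][cH:8]1.O=C1C=C(Br)C(=O)[CH:3]=[CH:4]1`

Notes to self. The ring to watch has six atoms: C2, C8, C9 and C7 from one molecule, C4 and C3 from the other. The step as drawn: `C=C/C=C/[c:2]1o[cH:7][cH:9][cH:8]1.O=C1C=C(Br)C(=O)[CH:3]=[CH:4]1>>C=C/C=C/[C@:2]12O[C@H:7]([CH:9]=[CH:8]1)[C@H:4]1C(=O)C=C(Br)C(=O)[C@@H:3]21`. As drawn, from left to right, this step is a Diels-Alder reaction. Partner A is `C=C/C=C/[c:2]1[cH:8][cH:9][cH:7]o1`, which bears C2, C7, C8 and C9, and partner B is `O=C1[CH:4]=[CH:3]C(=O)C(Br)=C1`, which bears C3 and C4.

Reading the drawing, two bonds form: C2-C3 and C7-C4. C8-C9 rises to a double bond, while C2-C8, C9-C7 and C3-C4 each drop to a single bond. The ring oxygen links C2 and C7. C2 bears the four-carbon chain with its two double bonds, and C7 bears hydrogen. C3 and C4 each bear hydrogen and each neighbour a carbonyl carbon. The bromine sits on the other carbon-carbon double bond of that ring, away from C3 and C4. So the two ends of the new ring differ at C2 and C7. Do the two new bonds form evenly, or does one of them come first? Which partner gives electrons? What does all this cost?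

By bond order is meant the Wiberg bond order in the IAO basis, by charge the IAO charge, at B3LYP-D3(BJ)/def2-SVP. The optimised saddle point has lengths of 2.48 Å for C2-C3 and 1.76 Å for C7-C4 at the transition state. How far has each bond come? C2-C3 has covered 27% of the way to its product bond order, and C7-C4 has covered 74% of the way to its product bond order. Along the path C2-C3 lags behind C7-C4. As for the shape of the path, the path runs in one stage. And the position of the saddle point? The transition state is central, and the two forming bonds have made 51% of their change in bond order on average at the transition state.

Now the electrons. The gap from the HOMO of partner A to the LUMO of partner B at B3LYP-D3(BJ)/def2-SVP, 1.6 eV, is smaller than the gap from the HOMO of partner B to the LUMO of partner A at B3LYP-D3(BJ)/def2-SVP, 6.2 eV. In the calculation, partner A has given up 0.30 e of charge at the transition state, and partner B has taken up 0.30 e of charge at the transition state.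

How high is the barrier? Unless the sentence names something else, read every energy as electronic energy at ωB97M-V/def2-TZVP on geometries from B3LYP-D3(BJ)/def2-SVP in the gas phase and every barrier as measured from the separated molecules. The transition state computed for this step is the exo one. The climb comes out as a 14.0 kcal/mol barrier in electronic energy above the separated molecules at ωB97M-V/def2-TZVP//B3LYP-D3(BJ)/def2-SVP in the gas phase. What does it take to bend each partner into shape? The electronic distortion energy of partner B at B3LYP-D3(BJ)/def2-SVP in the gas phase, 19.5 kcal/mol, is smaller than that of partner A, 24.7 kcal/mol. The 24.7 kcal/mol of electronic energy to distort partner A, the 19.5 kcal/mol of electronic energy to distort partner B and the electronic interaction energy of -34.9 kcal/mol between them add up to the barrier of 9.3 kcal/mol in electronic energy above the separated molecules at B3LYP-D3(BJ)/def2-SVP in the gas phase. Where does the step end? The end point is a reaction energy of -8.9 kcal/mol in electronic energy between the separate, relaxed molecules of the two sides at ωB97M-V/def2-TZVP//B3LYP-D3(BJ)/def2-SVP in the gas phase.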